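We begin at the reactant end of the path, with the two molecules on the board and the product beside them: `COC(=O)[CH:3]=[N+:9]=[N-:8].CC(C)[C:2]#[C:6]C>>COC(=O)[C@H:3]1[N:9]=[N:8][C:6](C)=[C:2]1C(C)C`. As drawn, from left to right, this step is a 1,3-dipolar cycloaddition of a diazo compound to an alkyne. Let us read the left side atom by atom. In the diazo compound, C3 carries one hydrogen and the methyl ester group, and a chain of three atoms runs from C3 through N9 to N8, with the positive formal charge on N9 and the negative one on N8. In the alkyne, C2 carries the isopropyl group, C6 carries the methyl group, and the two carbons share a triple bond.

Now the right side. C3 is bonded to C2, N8 is bonded to C6, and a five-membered ring closes through C3, N9, N8, C6 and C2. That ring holds three carbons and two nitrogens. So two bonds form, C3-C2 and N8-C6, and each new bond joins an end of the diazo chain to an end of the alkyne. N9 stands in the middle of the chain and gains no new partner. Both formal charges are gone from the drawing. C3-N9 drops to a single bond. C2-C6 stands as a double bond in the ring. The ester group stays on C3, the isopropyl group on C2 and the methyl group on C6.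

Two things are open for us: how high the barrier stands and where the transition state lies. Unless something else is named, barriers are counted from the complex of the two partners and given in electronic energy, in the gas phase, at B3LYP-D3(BJ)/def2-SVP. Bond orders are Wiberg bond orders in the IAO basis.

We take up the computed path at the pairs C3 and C2, and N8 and C6. 1% into the stretch of the path in which the bonds change, the electronic energy at B3LYP-D3(BJ)/def2-SVP in the gas phase stands at 16.5 kcal/mol above the complex of the two partners; C3-C2 is 2.63 Å long (bond order 0.06), N8-C6 is 2.56 Å long (0.06).

How high is the barrier? The calculation arrives at a barrier that comes to 25.0 kcal/mol in electronic energy above the complex of the two partners at B3LYP-D3(BJ)/def2-SVP in the gas phase. Beside it stands a barrier that comes to 26.9 kcal/mol in electronic energy above the complex of the two partners at ωB97M-V/def2-TZVP//B3LYP-D3(BJ)/def2-SVP in the gas phase.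

Where does the transition state lie? The transition state is reached at 34% of the stretch of the path in which the bonds change. How long are C3-C2 and N8-C6 at that place? 34% into the stretch of the path in which the bonds change, the electronic energy at B3LYP-D3(BJ)/def2-SVP in the gas phase stands at 25.0 kcal/mol above the complex of the two partners; C3-C2 is 2.28 Å long (bond order 0.29), N8-C6 is 2.22 Å long (0.29). How far have the two forming bonds come there? At the transition state the two forming bonds stand, on average, at 28% of their change in bond order; under 40% counts as early and over 60% as late, so it is early; the per cent of the stretch measures something else, the place on the way. The path runs in one stage.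

Then we come back to C3-C2 and N8-C6. 98% into the stretch of the path in which the bonds change, the electronic energy at B3LYP-D3(BJ)/def2-SVP in the gas phase stands at 24.6 kcal/mol below the complex of the two partners; C3-C2 is 1.58 Å long (bond order 0.95), N8-C6 is 1.53 Å long (1.00). The point at 98% of that stretch is not the path's end: its energy stands 11.0 kcal/mol above the minimum at the product end of the path. The computed step has a -35.6 kcal/mol reaction energy in electronic energy between the minima at the two ends of the path at B3LYP-D3(BJ)/def2-SVP in the gas phase.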